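`[CH:9]#[N+:3][CH2-:7].CC(=O)O[CH:1]=[CH2:4]>>CC(=O)O[C@@H:1]1[CH:9]=[N:3][CH2:7][CH2:4]1`

`[CH:9]#[N+:3][CH2-:7].N#CC[CH:1]=[CH2:4]>>N#CC[C@H:1]1[CH:9]=[N:3][CH2:7][CH2:4]1`

The two reactions drawn here belong to one class: read from left to right, each is a 1,3-dipolar cycloaddition of a nitrile ylide to an alkene.

The acetoxy member and the cyanomethyl member share one nitrile ylide: C9 is a terminal carbon bearing one hydrogen, triple-bonded to the positively charged N3, and N3 is bonded to C7, a methylene carbon with the negative charge. The alkene is vinyl acetate in the acetoxy member and allyl cyanide in the cyanomethyl member; in each, C4 is a terminal methylene carbon, double-bonded to C1, which carries one hydrogen and one substituent. In both members two bonds form, C9-C1 and C7-C4, and none is drawn as breaking; C1-C4 drops to a single bond and C9-N3 to a double bond. The one group that is changed stands on C1, an atom that gains a bond: an acetoxy group, attached through its ester oxygen, in the acetoxy member; a cyanomethyl group, attached through its methylene carbon, in the cyanomethyl member. Each product is a five-membered ring of four carbons and one nitrogen, with one carbon-nitrogen double bond, and carries the changed group on a ring carbon.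

No structure is optimised anew in the solvent model: the geometries are the gas-phase ones; gaps of 1.0 kcal/mol or less are left uncalled; a barrier means, for both members, the height above the separated molecules; electronic energy and the level B3LYP-D3(BJ)/def2-SVP apply to every barrier here.

In the gas phase, the acetoxy member has a barrier of 4.8 kcal/mol and the cyanomethyl member one of 2.4 kcal/mol; between the two lies a gap of 2.4 kcal/mol, the cyanomethyl member being the lower.

In a conductor-like polarizable continuum model of acetonitrile the calculation gives 6.5 kcal/mol for the acetoxy member and 5.4 kcal/mol for the cyanomethyl member, a gap of 1.1 kcal/mol with the cyanomethyl member as the lower.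

Set against the gas phase, the conductor-like model of acetonitrile moves the acetoxy member's barrier by +1.7 kcal/mol and the cyanomethyl member's by +3.0 kcal/mol; the gap, the cyanomethyl member's barrier less the acetoxy member's, goes from -2.4 kcal/mol to -1.1 kcal/mol: a move of 1.3 kcal/mol.

With 84 pairs of 96 reactions of this class counted, the median size of a barrier's move is 1.9 kcal/mol, that of a gap's move 0.5 kcal/mol; 1.0 kcal/mol or less is the move of eight gaps in ten; taken over the 57 pairs whose gap is called in the gas phase: the same order in the conductor-like model of acetonitrile in 51, the other order in none, too close to call in 6; this pair is among those counted.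

As for a further pair of this class, the gap in the conductor-like model of acetonitrile is estimated as the gap in the gas phase, plus or minus 1.0 kcal/mol in eight cases of ten; the barriers themselves move at least twice as far: 1.9 kcal/mol in the median against 0.5 kcal/mol; the 1.0 kcal/mol comes from the spread of the gaps' moves and says nothing of the error of the continuum model.

This pair's gap moves by 1.3 kcal/mol, beyond the allowance of 1.0 kcal/mol; and the order stands: the lower barrier is the cyanomethyl member's in the gas phase and in the conductor-like model of acetonitrile.

How often such an estimate holds was counted on some computed cases of the class; for further cases it may hold less often.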